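Groups at the reacting atoms, read straight off the drawing `O=[c:4]1[o:3][n:7][c:8]([CH2:2]c2cccc(F)c2)[o:6]1>>O=[C:4]=[O:3].Fc1cccc([CH2:2][N:7]=[C:8]=[O:6])c1`: a methylene, C2, hangs on C8, and C2 in turn carries a benzene ring with a fluorine meta to that methylene. As drawn, from left to right, this step is a loss of carbon dioxide from a dioxazolone to an isocyanate (the Lossen type). The left side is a single molecule built on a five-membered ring of two carbons, two oxygens and one nitrogen. Inside that ring, C4 carries a carbonyl oxygen outside the ring and is bonded to O3 and O6, O3 is bonded to N7, and N7 is doubly bonded to C8, which is bonded to O6. N7 and C8 carry no hydrogen, while C2 carries two. The right side holds two molecules. One is carbon dioxide, made of C4, O3 and the carbonyl oxygen of C4. The other is the isocyanate, a chain of C2, N7, C8 and O6, with the fluorophenyl ring on C2. C2-N7 is the new bond and C2-C8 is lost: the methylene C2 passes from C8 to N7. N7-O3 breaks and C4-O6 breaks, which cuts the ring in two places. C8-O6 rises to a double bond. O3-C4 rises to a double bond. The comparison is of electronic energies in the gas phase; reaction energies are differences between the separate, relaxed molecules of the two sides; the two levels differ in how the energy is computed, not in the structures: the geometries are those of B3LYP-D3(BJ)/def2-SVP. The reaction energy of this step is -37.4 kcal/mol at M06-2X/def2-TZVP, -35.4 kcal/mol at ωB97M-V/def2-TZVP, a shift of +2.0 kcal/mol. Within the class, over 256 counted steps, the same change of level shifts the reaction energy by +1.6 kcal/mol in the median, by +1.4 kcal/mol to +1.9 kcal/mol in eight of ten; among those counted, this step lies over that span. Given a further step of the class, the estimate of the reaction energy at ωB97M-V/def2-TZVP is the value at M06-2X/def2-TZVP plus 1.6 kcal/mol, give or take 0.3 kcal/mol (how far that span reaches from its median); that margin is on the change of level alone. Worked on this step, -37.4 kcal/mol plus 1.6 kcal/mol makes -35.8 kcal/mol; at ωB97M-V/def2-TZVP the calculation gives -35.4 kcal/mol; the two values lie 0.4 kcal/mol apart, outside the margin.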